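Notes to self, starting with the drawing: `CO[C:4]1=[CH:8][C:3](=O)[C@H:9]1OC(F)(F)F>>CO/[C:4]([CH:8]=[C:3]=O)=[CH:9]\OC(F)(F)F`. The left side is a four-membered ring. C3 is the carbonyl carbon, C4 carries a methoxy group and is double-bonded to C8, and C9 carries a trifluoromethoxy group and is bonded to both C3 and C4.

As drawn, from left to right, this step is an electrocyclic ring opening of a cyclobutenone to a vinylketene.

In the drawing, C3-C9 breaks, C3-C8 rises to a double bond, C4-C9 rises to a double bond, and C8-C4 drops to a single bond.

What should the barrier look like from the structures alone? The forecaster reasoned that the oxygen on C9 would donate lone-pair density into the breaking C3-C9 bond during an outward rotation, and that this would lower the barrier relative to an unsubstituted case. It expected the trifluoromethyl part of that group to drain the oxygen lone pair, so the help should be weaker than from a plain alkoxy group. The forecaster concluded that the barrier should lie somewhat under that of an unassisted opening. For the reaction energy, the unsubstituted parent was expected to be close to thermoneutral. The forecaster judged that the methoxy group on C4 and the trifluoromethoxy group on C9 would each stabilize the open vinylketene slightly more than the closed ring. It expected the product to end modestly below the reactant.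

Now the calculation. One convention to fix: unless something else is named, an energy here is an electronic energy at ωB97M-V/def2-TZVP on geometries from B3LYP-D3(BJ)/def2-SVP in the gas phase, and a barrier is counted from the reactant at its lowest located minimum. This step has a barrier in electronic energy above the reactant at its lowest located minimum at ωB97M-V/def2-TZVP//B3LYP-D3(BJ)/def2-SVP in the gas phase that comes to 25.5 kcal/mol. The blind forecast of 27.0 kcal/mol for the barrier in electronic energy above the reactant at its lowest located minimum at ωB97M-V/def2-TZVP//B3LYP-D3(BJ)/def2-SVP in the gas phase lies 1.5 kcal/mol over the calculated value and counts as a hit.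

That is the bare electronic figure, and the other kinds of energy come next. Zero-point energy is the vibrational energy a molecule keeps in its lowest vibrational state. With that term included, the step has a barrier in electronic energy with zero-point energy above the reactant at its lowest located minimum at ωB97M-V/def2-TZVP//B3LYP-D3(BJ)/def2-SVP in the gas phase that comes to 23.7 kcal/mol. Enthalpy comes next, with a barrier in enthalpy above the reactant at its lowest located minimum at ωB97M-V/def2-TZVP//B3LYP-D3(BJ)/def2-SVP in the gas phase that comes to 23.8 kcal/mol. The harmonic treatment of free energy brings a barrier in free energy (harmonic, 1 atm) above the reactant at its lowest located minimum at ωB97M-V/def2-TZVP//B3LYP-D3(BJ)/def2-SVP in the gas phase that comes to 23.5 kcal/mol. Treating the low modes after Grimme brings a barrier in free energy (low modes after Grimme, 1 atm) above the reactant at its lowest located minimum at ωB97M-V/def2-TZVP//B3LYP-D3(BJ)/def2-SVP in the gas phase that comes to 23.6 kcal/mol. Switching the standard state, the harmonic route has a barrier in free energy (harmonic, 1 M) above the reactant at its lowest located minimum at ωB97M-V/def2-TZVP//B3LYP-D3(BJ)/def2-SVP in the gas phase that comes to 23.5 kcal/mol. With the same switch, the Grimme route has a barrier in free energy (low modes after Grimme, 1 M) above the reactant at its lowest located minimum at ωB97M-V/def2-TZVP//B3LYP-D3(BJ)/def2-SVP in the gas phase that comes to 23.6 kcal/mol.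

Then the starting point of the count. Starting at the reactant end of the path, the calculation has a barrier in electronic energy above the minimum at the reactant end of the path at ωB97M-V/def2-TZVP//B3LYP-D3(BJ)/def2-SVP in the gas phase that comes to 25.5 kcal/mol.

Now where the step leads. The path ends give an 8.5 kcal/mol reaction energy in electronic energy between the minima at the two ends of the path at ωB97M-V/def2-TZVP//B3LYP-D3(BJ)/def2-SVP in the gas phase. The same ends also give a 6.4 kcal/mol reaction energy in electronic energy between the minima at the two ends of the path at B3LYP-D3(BJ)/def2-SVP in the gas phase. The relaxed molecules give a 6.3 kcal/mol reaction energy in electronic energy between the separate, relaxed molecules of the two sides at ωB97M-V/def2-TZVP//B3LYP-D3(BJ)/def2-SVP in the gas phase. The blind forecast of -4.0 kcal/mol for the reaction energy in electronic energy between the separate, relaxed molecules of the two sides at ωB97M-V/def2-TZVP//B3LYP-D3(BJ)/def2-SVP in the gas phase lies 10.3 kcal/mol under the calculated value.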